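The question is how high the barrier of the step `O=c1o[c:10]2c(cc[c:6]([O:2][CH2:1][CH:3]=[CH2:9])[cH:4]2)c2oc3ccc4c(c3c12)CN(C1CCCC1)CO4>>O=c1o[c:10]2c(c3oc4ccc5c(c4c13)CN(C1CCCC1)CO5)C=C[C:6](=[O:2])[C@H:4]2[CH2:9][CH:3]=[CH2:1]` stands and how long C9-C4 and C1-O2 are at its transition state.

On seeing the structures the forecaster thought that the allyl group would move from O2 to C4 and that its far end would become the point of attachment. The forecaster reasoned that the main cost would lie in turning the benzene ring of the core into a non-aromatic dienone and in breaking the carbon-oxygen bond. It reasoned that two oxygen donors would activate C4 and that this should help slightly. The forecaster expected the electron-withdrawing lactone and the fused furan to stabilise the partly polar transition state a little. Ring fusion should leave this benzene ring somewhat less aromatic character to lose. The forecaster judged the remote cyclopentyl-bearing oxazine ring to have no effect. The forecaster concluded that the barrier would lie slightly below that of the parent allyl aryl ether. The forecaster expected a stretched C1-O2 at the transition state. The forecaster reasoned that forming carbon-carbon distances in such aromatic cases would exceed the breaking distance, so it expected C9-C4 to be slightly longer than C1-O2.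

As drawn, the step is a Claisen rearrangement of an allyl aryl ether. In the drawn structures C9-C4 forms and C1-O2 breaks. C3-C1 and O2-C6 rise to double bonds, and C9-C3, C6-C4 and C10-C4 drop to single bonds.

Behind both geometries and energies stands OrbMol v2, which is a neural network potential. Gas-phase electronic energy is meant, measured from the path's first minimum.

The step has a barrier of 36.6 kcal/mol. The blind forecast of 35.0 kcal/mol for the barrier turned out 1.6 kcal/mol too low. Beside it stands a reaction energy that comes to 7.7 kcal/mol from start to end of the path. The barrier belongs to a single initial conformer.

Now the bonds at the saddle point: GFN2-xTB gave the bond orders, of Wiberg's kind. The two bonds that form and break show a bond order of 0.35 for C9-C4 at the saddle point and a bond order of 0.32 for C1-O2. Around C4 the ring has a bond order of 1.20 for C6-C4 and a bond order of 1.22 for C10-C4. The ring carbon C6 and its oxygen show a bond order of 1.45 for O2-C6. The allyl unit carries a bond order of 1.48 for C3-C1 and a bond order of 1.46 for C9-C3.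

For the ether bond, the optimised structures have C1-O2 measuring 1.43 Å at the reactant end of the path and C1-O2 measuring 2.06 Å at the saddle point. The forecast of 2.22 Å for C1-O2 ended up 0.16 Å too long. The new carbon-carbon bond appears with C9-C4 of length 1.56 Å at the product end and C9-C4 measuring 2.16 Å at the saddle point. The forecast of 2.35 Å for C9-C4 proved 0.19 Å too long. The potential approximates ωB97M-V with def2-TZVPD. The energy of the saddle point was lowered by three tenths of a kcal/mol, a correction fitted to DFT on steps of this kind.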